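For the step `Cc1ccccc1[C:10]1=[CH:7][C:1](=[O:6])[C:8](=[O:9])[O:4]1>>Cc1ccccc1[C:10]([CH:7]=[C:1]=[O:6])=[O:4].[C-:8]#[O+:9]`, which bonds break, in what sequence, and how high is the barrier?

The reactant `Cc1ccccc1[C:10]1=[CH:7][C:1](=[O:6])[C:8](=[O:9])[O:4]1` has a five-membered ring made of C1, C7, C10, O4 and C8. C8 carries the carbonyl oxygen O9 and stands between the ring oxygen O4 and C1. C1 carries the carbonyl oxygen O6 and is joined to C7, which bears a hydrogen. C7 is double-bonded to C10, and C10 holds an aryl ring with a methyl group next to the point of attachment. O4 closes the ring between C10 and C8.

Comparing the two sides, the two bonds O4-C8 and C8-C1 break and no new bond is drawn. C8 leaves with O9 as `[C-]#[O+]`, and the remaining atoms make up `Cc1ccccc1[C:10](=[O:4])[CH:7]=[C:1]=[O:6]`. As drawn, O4-C10 rises to a double bond, C7-C10 drops to a single bond, C1-C7 rises to a double bond and C8-O9 rises to a triple bond.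

As drawn, from left to right, this step is a loss of carbon monoxide from a furan-2,3-dione to an alpha-oxoketene.

The forecaster reasoned that the link between the two carbonyl carbons would be the weak one. It thought that O4-C8 would be firmer, with a lone pair on O4 giving it partial double-bond character. It expected C8-C1 to stretch first and O4-C8 to lag. It pictured O4-C8 letting go only once C8 was held by that oxygen alone. The forecaster concluded that the path would run in two stages, first the carbon-carbon scission and then the carbon-oxygen scission. The forecaster judged that the products would lie above the reactant in electronic energy. The forecaster concluded that the transition state would be central. The forecaster also guessed a figure for the barrier.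

The answer rests on the calculation. Unless something else is named, barriers are counted from the minimum at the reactant end of the path and given in electronic energy, in the gas phase, at B3LYP-D3(BJ)/def2-SVP. By bond order is meant the Wiberg bond order in the IAO basis, by charge the IAO charge.

Follow O4-C8 and C8-C1 along the path: in the calculation, at 26% of the stretch of the path in which the bonds change, the electronic energy at B3LYP-D3(BJ)/def2-SVP in the gas phase is 21.8 kcal/mol above the minimum at the reactant end of the path, with O4-C8 at 1.82 Å (bond order 0.50), C8-C1 at 1.80 Å (0.66).

Where does the transition state lie? The transition state lies at 48% of the stretch of the path in which the bonds change. The blind forecast that the transition state would be central does not hold: judged by how far the bond changes have come at the transition state, 67% on average (under 40% early, over 60% late), the transition state is late; the per cent of the stretch says where it lies on the way, which is another measure.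

How high is the barrier? The calculation gives a barrier of 27.3 kcal/mol at ωB97M-V/def2-TZVP//B3LYP-D3(BJ)/def2-SVP in the gas phase, in electronic energy, above the minimum at the reactant end of the path. Beside it stands a barrier of 27.8 kcal/mol at B3LYP-D3(BJ)/def2-SVP in the gas phase, in electronic energy, above the minimum at the reactant end of the path. The blind forecast of 31.0 kcal/mol for the barrier in electronic energy above the minimum at the reactant end of the path at B3LYP-D3(BJ)/def2-SVP in the gas phase came out 3.2 kcal/mol too high.

Do the two bonds change together or one after the other? O4-C8 reaches half of its change at 27% of the stretch of the path in which the bonds change, and C8-C1 reaches half of its change at 42% of that stretch. As for the sequence, the blind forecast that C8-C1 would change before O4-C8 along the path does not hold: along the path C8-C1 lags behind O4-C8. The forecast that the path would run in two stages does not hold: the path has a single stage.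

At C8 the calculation then shows that at 98% of the stretch of the path in which the bonds change, the electronic energy at B3LYP-D3(BJ)/def2-SVP in the gas phase is 22.7 kcal/mol above the minimum at the reactant end of the path, with O4-C8 at 2.47 Å (bond order 0.07), C8-C1 at 2.71 Å (0.05).

From the point at 98% of that stretch the energy has 4.1 kcal/mol yet to fall to the minimum at the product end of the path. Last comes an 18.6 kcal/mol reaction energy at B3LYP-D3(BJ)/def2-SVP in the gas phase, in electronic energy, between the minima at the two ends of the path. B3LYP-D3(BJ)/def2-SVP puts this step's reaction energy too high: on the same geometries ωB97M-V/def2-TZVP gives +11.6 kcal/mol.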